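The structures are `C[CH:8]([CH3:7])[S@@+:9](C)[CH-:2]C1OCCO1>>C[CH:8]=[CH2:7].C[S:9][CH2:2]C1OCCO1`. The sulfur S9 carries a positive charge and three carbon groups: a methyl group, C8 and C2. C8 bears a methyl group and C7, a methyl carbon that holds H7. C2 bears the negative charge, one hydrogen and a five-membered ring with two oxygens.

What must change between the two sides? H7 passes from C7 to C2: H7-C2 forms and H7-C7 breaks. C8-S9 breaks in the same step, and C7-C8 rises to a double bond. The step drawn here, read from left to right, is an alpha',beta elimination of a free sulfonium ylide over five centres, the ylide carbon taking the beta hydrogen, giving an alkene and a sulfide.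

Where does the energy of this step come from? The saddle point and the minima on both sides were optimised at B3LYP-D3(BJ)/def2-SVP. Every other level is a single point on those structures. Two questions stay open: how high is the barrier at each level, and how far does each value stand from that of the geometry's own level?

Unless something else is named, an energy here is an electronic energy at B3LYP-D3(BJ)/def2-SVP in the gas phase and a barrier is counted from the reactant at its lowest located minimum. The calculation finds a barrier that comes to 14.0 kcal/mol in electronic energy above the reactant at its lowest located minimum at B3LYP-D3(BJ)/def2-SVP in the gas phase. Across the step comes a reaction energy of -23.5 kcal/mol in electronic energy between the separate, relaxed molecules of the two sides at B3LYP-D3(BJ)/def2-SVP in the gas phase.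

What happens when the dispersion term is taken away? The step then shows a barrier that comes to 14.2 kcal/mol in electronic energy above the reactant at its lowest located minimum at B3LYP/def2-SVP//B3LYP-D3(BJ)/def2-SVP in the gas phase. Its two sides stand at a reaction energy of -31.1 kcal/mol in electronic energy between the separate, relaxed molecules of the two sides at B3LYP/def2-SVP//B3LYP-D3(BJ)/def2-SVP in the gas phase. At B3LYP-D3(BJ)/def2-SVP, in electronic energy, the D3(BJ) dispersion term moves the barrier, counted from the reactant at its lowest located minimum, by 0.2 kcal/mol: the two values count as about the same.

And with another basis set? Here the step has a barrier that comes to 14.7 kcal/mol in electronic energy above the reactant at its lowest located minimum at B3LYP/6-31G(d)//B3LYP-D3(BJ)/def2-SVP in the gas phase. Beside it stands a reaction energy of -33.2 kcal/mol in electronic energy between the separate, relaxed molecules of the two sides at B3LYP/6-31G(d)//B3LYP-D3(BJ)/def2-SVP in the gas phase. Going from B3LYP-D3(BJ)/def2-SVP to B3LYP/6-31G(d)//B3LYP-D3(BJ)/def2-SVP, in electronic energy in the gas phase, moves the barrier, counted from the reactant at its lowest located minimum, by 0.7 kcal/mol: the two values count as about the same.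

Three levels remain, each with another functional and another basis set. What does M06-2X/def2-TZVP give? Its single point yields a barrier that comes to 22.4 kcal/mol in electronic energy above the reactant at its lowest located minimum at M06-2X/def2-TZVP//B3LYP-D3(BJ)/def2-SVP in the gas phase. With it comes a reaction energy of -23.4 kcal/mol in electronic energy between the separate, relaxed molecules of the two sides at M06-2X/def2-TZVP//B3LYP-D3(BJ)/def2-SVP in the gas phase. Going from B3LYP-D3(BJ)/def2-SVP to M06-2X/def2-TZVP//B3LYP-D3(BJ)/def2-SVP, in electronic energy in the gas phase, raises the barrier, counted from the reactant at its lowest located minimum, by 8.4 kcal/mol.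

What of PBE0-D3(BJ)/def2-TZVP? Computed here is a barrier that comes to 19.5 kcal/mol in electronic energy above the reactant at its lowest located minimum at PBE0-D3(BJ)/def2-TZVP//B3LYP-D3(BJ)/def2-SVP in the gas phase. The two sides show a reaction energy of -17.9 kcal/mol in electronic energy between the separate, relaxed molecules of the two sides at PBE0-D3(BJ)/def2-TZVP//B3LYP-D3(BJ)/def2-SVP in the gas phase. Going from B3LYP-D3(BJ)/def2-SVP to PBE0-D3(BJ)/def2-TZVP//B3LYP-D3(BJ)/def2-SVP, in electronic energy in the gas phase, raises the barrier, counted from the reactant at its lowest located minimum, by 5.5 kcal/mol.

That leaves ωB97M-V/def2-TZVP. The saddle point stands at a barrier that comes to 23.8 kcal/mol in electronic energy above the reactant at its lowest located minimum at ωB97M-V/def2-TZVP//B3LYP-D3(BJ)/def2-SVP in the gas phase. For the step as a whole there is a reaction energy of -22.2 kcal/mol in electronic energy between the separate, relaxed molecules of the two sides at ωB97M-V/def2-TZVP//B3LYP-D3(BJ)/def2-SVP in the gas phase. Going from B3LYP-D3(BJ)/def2-SVP to ωB97M-V/def2-TZVP//B3LYP-D3(BJ)/def2-SVP, in electronic energy in the gas phase, raises the barrier, counted from the reactant at its lowest located minimum, by 9.8 kcal/mol.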